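`c1(ccc(Cl)cc1)[C@H:1]([C:7](=[O:3])[NH:4][c:2]1[cH:5]nccn1)[CH:6](C)C`

The part that moves here is the C7-N4 bond, which joins the carbonyl carbon to the amide nitrogen. Here is the whole molecule: `c1(ccc(Cl)cc1)[C@H:1]([C:7](=[O:3])[NH:4][c:2]1[cH:5]nccn1)[CH:6](C)C`

The step is a turn about the bond from carbon to nitrogen of an N-aryl amide. On the carbonyl side of that bond, C7 carries O3 and the branched carbon C1, and C1 bears an isopropyl group and a chlorophenyl ring. On the nitrogen side, N4 carries H4 and a pyrazine ring attached through C2. Both geometries and energies were taken from a neural network potential named OrbMol v2. The forecast came first, from the drawing alone.

The forecaster began with the starting form, where the pyrazine ring sat opposite O3 and faced the crowded branched carbon C1, and judged this the disfavoured cis amide, with the ring forced to twist and the dipoles poorly arranged. The final form looked like the usual trans amide, with the ring lying nearly flat, C5 and its hydrogen making a weak contact with O3, and H4 resting beside C1 with little strain, and the forecaster placed it clearly lower. The barrier, in this thinking, came from breaking the partial double bond between C7 and N4. The electron-poor pyrazine had already pulled electrons from the nitrogen, which made that break cheaper. The bulky acyl side was taken to destabilise the planar forms a little more than the twisted top of the barrier. Starting from the higher minimum then removed the energy gap between the two forms from the cost. At the top of the barrier the forecaster saw the nitrogen pyramidalising, its link with the carbonyl lost, and C7-N4 stretching.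

Now the calculation. In the starting form H4 stands on the side of O3, and in the final form C2 does. Two torsions track the turn. At the top of the barrier the torsion angle O3-C7-N4-H4 comes to 78°; it is about 5° in the starting form and about -170° in the final form. The torsion O3-C7-N4-C2 moves from about 175° in the starting form to -60° at the top of the barrier and to about -5° in the final form. At the top of the barrier H4 and C2 straddle the carbonyl plane and lean toward O3.

The measure is gas-phase electronic energy, from the first minimum. The calculation puts on this step a barrier of 12.1 kcal/mol. The barrier rests on one starting conformer. The guess for the barrier, 11.5 kcal/mol, was 0.6 kcal/mol too low. The end lies 2.9 kcal/mol below the start. On the end minus the start the forecaster gave -5.5 kcal/mol, which is 2.6 kcal/mol too low. The profile also gives 15.0 kcal/mol for the reverse step. The potential imitates ωB97M-V in def2-TZVPD.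

What does the bond itself do? In the starting form C7-N4 is 1.39 Å, at the top of the barrier 1.46 Å, in the final form 1.37 Å. The forecast of 1.43 Å for the axis at the transition state was 0.03 Å too short. The sum of the three bond angles at N4 goes from 359° in the starting form to about 345° at the top of the barrier and to 359° in the final form. In the starting form C7-C1 is 1.52 Å, at the top of the barrier 1.51 Å, in the final form 1.52 Å.

What else moves? A turn about C1-C7 comes with the motion. At the top of the barrier the torsion C6-C1-C7-O3 comes to 19°; it is about 25° in the starting form and about 65° in the final form. N4-C2 turns as well on the way. The tilt about N4-C2, counted from flat, goes from about 25° in the starting form to about 30° at the top of the barrier and to about 20° in the final form. Only one of the two paths over the top was followed.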